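`Br[C:1]#[N+:2][O-:5].c1cncc([C:6]2=[CH:7]CCC2)c1`

Notes on one step, for later. The ring to keep my eye on has five atoms: C1, N2 and O5 from `[O-][N+]#CBr`, C6 and C7 from `C1=C(c2cccnc2)CCC1`. Written out with labels, the reaction is `Br[C:1]#[N+:2][O-:5].c1cncc([C:6]2=[CH:7]CCC2)c1>>Br[C:1]1=[N:2][O:5][C@:6]2(c3cccnc3)CCC[C@H:7]12`. As drawn, from left to right, this step is a 1,3-dipolar cycloaddition of a nitrile oxide to an alkene.

The molecule with the bromine has C1 bearing that bromine and drawn triple-bonded to N2. N2 carries the formal plus charge and is bonded to O5, which carries the formal minus charge. The other molecule is a five-membered carbon ring holding the double bond C6-C7. C6 also bears the pyridine ring, and C7 bears one hydrogen.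

Two bonds form: C1-C7 and O5-C6. C7-C6 drops to a single bond. C1-N2 is drawn triple on the left and double on the right. So the drawn product has a new five-membered ring, made of C1, N2, O5, C6 and C7, which shares C6-C7 with the carbon ring. C6 ends up bonded to O5 and the pyridine ring, C7 to C1 and its hydrogen, and C1 keeps the bromine. C6 and C7 are stereocentres in the product as drawn. Neither formal charge is left in the drawing.

That much the drawing settles. The rest needs numbers. Conventions for these notes: here the level is B3LYP-D3(BJ)/def2-SVP in the gas phase, energies are told in electronic energy and a barrier is measured from the complex of the two partners, save where something else is named. Also, by bond order is meant the Wiberg bond order in the IAO basis.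

Where does the transition state lie on the path? The transition state lies at 21% of the stretch of the path in which the bonds change. How high does it stand? The saddle point carries a barrier of 10.6 kcal/mol above the complex of the two partners, in electronic energy at B3LYP-D3(BJ)/def2-SVP in the gas phase. Right beside it stands a barrier of 14.2 kcal/mol above the complex of the two partners, in electronic energy at ωB97M-V/def2-TZVP//B3LYP-D3(BJ)/def2-SVP in the gas phase.

Now the atoms of the two new bonds. For C1 with C7 and O5 with C6, at 24% of the stretch of the path in which the bonds change, the electronic energy at B3LYP-D3(BJ)/def2-SVP in the gas phase is 10.5 kcal/mol above the complex of the two partners, with C1-C7 at 2.20 Å (bond order 0.31), O5-C6 at 2.55 Å (0.15).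

Do C1-C7 and O5-C6 change together or one after the other? Along the path O5-C6 lags behind C1-C7. C1-C7 has made half of its change by 35% of the stretch of the path in which the bonds change, and O5-C6 has made half of its change by 60% of that stretch. The path has a single stage.

Once more at C1-C7 and O5-C6, at 98% of the stretch of the path in which the bonds change, the electronic energy at B3LYP-D3(BJ)/def2-SVP in the gas phase is 36.0 kcal/mol below the complex of the two partners, with C1-C7 at 1.53 Å (bond order 0.98), O5-C6 at 1.64 Å (0.78). From the point at 98% of that stretch the energy has 5.7 kcal/mol yet to fall to the minimum at the product end of the path. The step has a reaction energy of -41.7 kcal/mol between the minima at the two ends of the path, in electronic energy at B3LYP-D3(BJ)/def2-SVP in the gas phase. For steps of this kind the more reliable ωB97M-V/def2-TZVP puts the reaction energy about 10 kcal/mol lower than B3LYP-D3(BJ)/def2-SVP does, which would make it about -52 kcal/mol for this step.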